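What has to change in `CS[C:6](=[S:5])[O:3][C@H:8](CCOC(C)=O)[CH3:4]>>CS[C:6]([SH:5])=[O:3].CC(=O)OCC[CH:8]=[CH2:4]`, and how firm is the barrier of this step?

Start with the bonds: H4-S5 has to form, and H4-C4 and C8-O3 have to break. As drawn, from left to right, this step is a Chugaev elimination.

The reactant, `CS[C:6](=[S:5])[O:3][C@@H:8]([CH3:4])CCOC(C)=O`, is one molecule, and the step splits it into two. Look first at C6. This carbon bears three groups: the methylthio group, the doubly bonded sulfur S5, and O3, the oxygen that links it to the rest of the molecule. On the other side of O3 stands C8, a stereocentre carrying one hydrogen and two carbon arms. One arm is C4, a methyl carbon with three hydrogens, and H4 is one of these. The other arm is a two-carbon chain ending in the oxygen of an acetate ester, and as drawn none of the bonds of that ester group change.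

Now follow the hydrogen. H4 passes from C4 to S5, and O3 parts from C8 while it stays on C6. At the saddle point the reacting atoms S5, C6, O3, C8, C4 and H4 form a ring of six atoms.

C4-C8 rises to a double bond. O3-C6 rises to a double bond, and C6-S5 drops to a single bond. One product, `CS[C:6](=[O:3])[SH:5]`, now has a carbonyl group at C6, and S5 bears the former H4. The other, `[CH2:4]=[CH:8]CCOC(C)=O`, is new at its end: C4 is a methylene end, and C8 keeps its hydrogen and the ester chain.

On geometries from B3LYP-D3(BJ)/def2-SVP throughout: electronic energies in the gas phase, with barriers from the reactant at its lowest located minimum. At B3LYP/def2-SVP this step's barrier is 36.7 kcal/mol, at B3LYP-D3(BJ)/def2-SVP 36.9 kcal/mol: a move by +0.2 kcal/mol. Among the 105 steps of its class computed alike the median move is -0.4 kcal/mol; between -1.7 kcal/mol and +0.7 kcal/mol lie eight of ten: this step lies inside that span. A small median move, -0.4 kcal/mol: what counts on a next step of this class computed alike is the allowance, 1.3 kcal/mol around the barrier at B3LYP/def2-SVP with the median added: it held in eight of ten or more of these steps. On this step itself 36.7 kcal/mol with the median added gives 36.3 kcal/mol, 0.6 kcal/mol from the 36.9 kcal/mol at B3LYP-D3(BJ)/def2-SVP: within that allowance; with nothing added the two barriers lie 0.2 kcal/mol apart; this step is one of the 105 steps counted.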